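Bonds to make and break, read off `[N-:7]=[N+:3]=[O:2].CC(C)C[CH:4]=[C:8](C)C>>CC(C)C[C@@H:4]1[O:2][N:3]=[N:7][C:8]1(C)C`. The step drawn here, read from left to right, is a 1,3-dipolar cycloaddition of nitrous oxide to an alkene.

Two bonds have to form, O2-C4 and N7-C8, and none breaks outright as drawn. O2-N3 drops to a single bond, and C4-C8 drops to a single bond. The left-hand partner, `[N-:7]=[N+:3]=[O:2]`, is an open chain of three atoms: N7, the central N3, then O2. Double bonds link N7 to N3 and N3 to O2. N7 carries the formal negative charge, N3 the formal positive one, and O2 none. The alkene `C[C:8](C)=[CH:4]CC(C)C` has its double bond between C4 and C8. C4 carries one hydrogen and a methylene group, and that methylene leads on to a carbon with one hydrogen and two methyl groups. C8 carries two methyl groups and no hydrogen. The oxygen end of the chain goes to the hydrogen-bearing C4, and the nitrogen end goes to C8. New in `CC(C)C[C@@H:4]1[O:2][N:3]=[N:7][C:8]1(C)C` is a five-membered ring of O2, N3, N7, C8 and C4. C4 now bears O2 beside its hydrogen and its side chain, and it is drawn as a stereocentre. C8 now bears N7 beside its two methyl groups. The formal charges are gone.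

One level throughout, B3LYP-D3(BJ)/def2-SVP, geometries and harmonic frequencies included; 298.15 K, ideal gases at 1 atm each; in this class two molecules meet at the saddle point; each barrier is taken from the separated molecules. Zero-point energy, thermal enthalpy and entropy all change on the way up; the first two changes, and minus the temperature times the third, make the electronic barrier a free energy of activation. The electronic barrier of this step, 23.6 kcal/mol, becomes 36.2 kcal/mol in free energy: the correction amounts to +12.6 kcal/mol. At the saddle point the two partners travel and tumble as one body; the free motion that is lost shows in the entropy term, +12.4 kcal/mol by itself. 284 of this class's steps give a median correction of +12.1 kcal/mol; their middle four fifths span +11.7 kcal/mol to +12.7 kcal/mol; the step told here lies inside that range. The electronic barrier of a further step, raised by 12.1 kcal/mol, estimates the barrier in free energy; the margin, 0.6 kcal/mol, was enough for at least four in five counted steps. Here: 35.7 kcal/mol by the sum, 36.2 kcal/mol by the calculation: 0.5 kcal/mol apart, inside the margin.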